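`CCC=[C:6]=[O:3].O=[C:8]=[CH:2]F`

The forecaster reasoned that the natural opening move should be the attack of C2 on C6. As drawn, from left to right, this step is a [2+2] cycloaddition of two ketenes to a 4-alkylidene beta-lactone (the diketene type). Partner A is `CCC=[C:6]=[O:3]`, which bears O3 and C6, and partner B is `O=[C:8]=[CH:2]F`, which bears C2 and C8. The drawn product carries a four-membered ring with an exocyclic double bond. Two bonds form, C2-C6 and C8-O3. The forecaster pictured the central carbon of a ketene as a hard electrophilic site and the terminal carbon as a nucleophilic end. It mistakenly thought of the ketene oxygen as a soft nucleophile, though such an oxygen is a hard site. The forecaster reasoned that C8-O3 would close only after that attack. It expected the ring closure to need little further motion. It also expected C2-C6 to be well along at the transition state and C8-O3 to be still long. The forecaster concluded that the transition state should be central overall, with one bond part formed and the other just begun. The forecaster argued that neither the ethyl group nor the fluorine should weigh heavily on the barrier. It expected the intrinsic climb of two cumulenes to set the height, counted from the complex of the two partners.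

All of this is reasoning from drawings. What has to be known before anything else is whether the path between the two ends passes a saddle point. The calculation locates one, with a single imaginary frequency of 407i cm-1.

How long is C2-C6 at that point? The optimised structure has C2-C6 measuring 1.86 Å at the transition state. The forecast of 1.95 Å for C2-C6 was 0.09 Å too long, which counts as a hit. And the bond from O3 to the central carbon of partner B? Here the same structure has C8-O3 measuring 2.55 Å. The forecast of 2.45 Å for C8-O3 was 0.10 Å too short, which counts as a hit. Set against these, the path ends with C2-C6 measuring 1.51 Å at the product end of the path and C8-O3 measuring 1.39 Å.

A length leaves a further question open: how much bond is there at the saddle point? The bond orders are of Wiberg's kind, in the IAO basis and the charges are IAO charges, at B3LYP-D3(BJ)/def2-SVP. The two new contacts show a C2-C6 bond order of 0.46 at the transition state and a C8-O3 bond order of 0.11. The ketene double bonds show a C2-C8 bond order of 1.28 and a C6-O3 bond order of 1.60. How far has each forming bond come? C2-C6 stands at 47% of its change in bond order, and C8-O3 stands at 11% of its change in bond order. On average the two forming bonds stand at 29% of their change in bond order. The blind forecast that the transition state would be central does not hold: the transition state is early.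

What about the sequence along the path? Along the path C2-C6 changes before C8-O3, and along the path the bonds change in one stage. Which bond carries the motion across the saddle point? Of the stretching of the two forming bonds in the imaginary mode, C2-C6 makes up 80%.

Which way has charge moved by then? Partner A has taken up 0.33 e of charge at the transition state, and partner B has given up 0.33 e of charge at the transition state. At the oxygen, the calculation sets O3 with a charge of -0.30 e at the reactant end of the path beside O3 with a charge of -0.47 e at the transition state. At the terminal carbon of partner B, the computed values are C2 with a charge of -0.07 e at the reactant end of the path and C2 with a charge of 0.04 e at the transition state.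

Now the energies. Unless something else is named, an energy here is an electronic energy with zero-point energy at ωB97M-V/def2-TZVP on geometries from B3LYP-D3(BJ)/def2-SVP in the gas phase, and a barrier is counted from the complex of the two partners. Which pairing of frontier orbitals has the narrower gap? The gap from the HOMO of partner A to the LUMO of partner B at B3LYP-D3(BJ)/def2-SVP, 4.0 eV, is smaller than the gap from the HOMO of partner B to the LUMO of partner A at B3LYP-D3(BJ)/def2-SVP, 5.6 eV.

What does it cost to distort the two partners into the geometry of the saddle point, and what comes back from their contact? The 15.8 kcal/mol of electronic energy to distort partner A, the 7.7 kcal/mol of electronic energy to distort partner B and the electronic interaction energy of -10.9 kcal/mol between them add up to the barrier of 12.6 kcal/mol in electronic energy above the separated molecules at B3LYP-D3(BJ)/def2-SVP in the gas phase. The electronic distortion energy of partner B at B3LYP-D3(BJ)/def2-SVP in the gas phase, 7.7 kcal/mol, is smaller than that of partner A, 15.8 kcal/mol.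

What lies between the two ends of the path? The calculation arrives at a reaction energy in electronic energy with zero-point energy between the minima at the two ends of the path at ωB97M-V/def2-TZVP//B3LYP-D3(BJ)/def2-SVP in the gas phase that comes to -34.6 kcal/mol.

One question remains: how high is the climb from the complex itself? It comes out as a 17.4 kcal/mol barrier in electronic energy with zero-point energy above the complex of the two partners at ωB97M-V/def2-TZVP//B3LYP-D3(BJ)/def2-SVP in the gas phase. The blind forecast of 22.0 kcal/mol for the barrier in electronic energy with zero-point energy above the complex of the two partners at ωB97M-V/def2-TZVP//B3LYP-D3(BJ)/def2-SVP in the gas phase was 4.6 kcal/mol too high.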